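Student: What does the methoxy-bearing ring do with the cyano alkyne in this step, and how high is its barrier?

Tutor: Start from the groups as drawn in the reaction `CO[C:6]1=[CH:3]C[CH:9]=[CH:1]1.N#C[C:5]#[CH:8]>>CO[C:6]1=[CH:1][C@H:9]2C[C@@H:3]1[C:5](C#N)=[CH:8]2`.

As drawn, from left to right, this step is a Diels-Alder reaction with an alkyne as the dienophile.

The diene is `CO[C:6]1=[CH:3]C[CH:9]=[CH:1]1`, a five-membered carbon ring with two double bonds, C3-C6 and C1-C9, joined through the single bond C6-C1. The fifth ring atom is a methylene carbon, and it links C3 to C9. The methoxy group stands on C6, an inner carbon of the diene, and C6 carries no hydrogen. C3, one end of the diene, is bonded directly to C6, so the methoxy group sits one carbon away from that end. C9, the other end, has C1 between it and C6. Each of C3, C1 and C9 bears one hydrogen.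

The dienophile is `N#C[C:5]#[CH:8]`, with C5 and C8 joined by the triple bond. C5 bears the cyano group and C8 bears one hydrogen.

Two bonds form: C3-C5 joins the diene end beside the methoxy carbon to the cyano-bearing alkyne carbon, and C9-C8 joins the other diene end to the hydrogen-bearing alkyne carbon. Within the diene, C3-C6 drops to a single bond, C1-C9 drops to a single bond, and C6-C1 rises to a double bond. In the dienophile, C5-C8 drops to a double bond.

What is new in `CO[C:6]1=[CH:1][C@@H:9]2[CH:8]=[C:5](C#N)[C@H:3]1C2` is the bicyclic skeleton: the methylene carbon now bridges C3 and C9, which are also linked through C5 and C8 and through C6 and C1. The methoxy group stands on the new double bond at C6, and the cyano group stands on the double bond at C5, now a neighbour of C3.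

Barriers from the separated molecules, in electronic energy, in the gas phase, on geometries optimised at B3LYP-D3(BJ)/def2-SVP.

18.0 kcal/mol at B3LYP/def2-SVP, 10.0 kcal/mol at B3LYP-D3(BJ)/def2-SVP: this step's barrier moves by -8.0 kcal/mol between the two.

Its class, 78 steps computed alike, has a median of -8.5 kcal/mol for that change, with eight of ten from -9.8 kcal/mol to -7.3 kcal/mol: this step lies inside that span.

The barrier at B3LYP/def2-SVP with the class's median added came within 1.3 kcal/mol of the barrier at B3LYP-D3(BJ)/def2-SVP in eight of ten or more of these steps: allow for as much on a next step of the class.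

This step's own sum, 9.5 kcal/mol, misses its barrier at B3LYP-D3(BJ)/def2-SVP by 0.5 kcal/mol: within the allowance; taken as it is, the barrier at B3LYP/def2-SVP misses that at B3LYP-D3(BJ)/def2-SVP by 8.0 kcal/mol; this step is itself among the 78 steps counted.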